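`C1(NC(=O)c2cc(c(c(F)c2)C)-c2c(c3[n:1]([c:8](-[c:6]4[cH:7]cnc[c:3]4Cl)[n:4]n3)[cH:5]c2F)F)CC1` is compound P. From the methyl group, a benzene ring with a fluorine beside that methyl carries a cyclopropyl amide on its far side. The same ring is bonded to a pyridine ring whose fluorines sit on either side of that bond. This pyridine shares N1 with a triazole ring, and C8 of the triazole, bonded to N1 and N4, holds a chloropyridine ring through the C8-C6 bond. Of the four atoms beside the axis of compound P, C3 bears a chlorine, C7 bears a hydrogen, N1 belongs to a fused ring and N4 is bare.

The energies and structures were taken from a neural network potential, OrbMol v2.

`c1c2c(=O)[nH]c([n:15][c:11]2[n:9](-[c:10]2[c:12](cc(Cl)c[c:14]2[Cl:16])Cl)[n:13]1)C` is compound Q. From the methyl group, a pyrimidinone ring runs past a nitrogen bearing hydrogen and a carbonyl on one side and past N15 on the other, and it shares C11 with a pyrazole ring. N9 of that pyrazole, bonded to C11 and N13, holds a trichlorophenyl ring through the N9-C10 bond. Next to the axis of compound Q, N13 is bare, C11 belongs to a fused ring, C14 bears a chlorine and C12 bears a chlorine.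

The step, each time, is a biaryl-type turn through the plane.

`c1c[cH:20][c:17]([c:23](Cl)c1)-[c:24]1[c:19]2[CH2:18]NC(=O)N(c3c(Cl)cccc3Cl)c2nc([n:22]1)N1CCc2c(C1)c[nH]n2` is compound R. From the carbonyl, a cyclic urea with a dichlorophenyl ring on its nitrogen is fused at C19 to a pyrimidine ring. That pyrimidine also carries a piperidine ring, itself fused to a pyrazole, through the piperidine nitrogen. C24 of the pyrimidine, bonded to C19 and N22, holds a chlorophenyl ring through the C24-C17 bond. Next to the axis of compound R, C19 belongs to a fused ring, N22 is bare, C23 bears a chlorine and C20 bears a hydrogen.

How do the barriers rank, from the lowest to the highest, when each ring pair is brought through the plane?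

Each molecule has one located transition state here, and more may exist.

In compound P the chloropyridine ring turns against the fused ring system. At the top of the barrier N1 of compound P faces C7 and N4 faces C3. At the top of the barrier the angle between the two ring planes of compound P comes to 0°; it is about 60° in the starting form and about 60° in the final form. On the edge where N1 of compound P faces C7, the closest contact at the top of the barrier is H5···H7 at 1.73 Å. Numbers mean gas-phase electronic energy, counted from the first minimum. The turn goes over a saddle point 7.0 kcal/mol above the start for compound P. A single starting conformer stands behind each barrier. End minus start of compound P is 0.0 kcal/mol, too little to call one the lower.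

The potential approximates ωB97M-V/def2-TZVPD.

In compound Q the trichlorophenyl ring turns against the pyrazole ring. At the top of the barrier C11 of compound Q faces C14 and N13 faces C12. The angle between the two ring planes of compound Q goes from about 80° in the starting form to 5° at the top of the barrier and to about 80° in the final form. At the top of the barrier, where C11 of compound Q meets C14, N15···Cl16 is down to 2.80 Å. This motion costs a climb of 29.3 kcal/mol to the saddle point for compound Q. End minus start of compound Q is 0.0 kcal/mol, too little to call one the lower.

The molecules differ in more than the groups beside the axis.

In compound R the chlorophenyl ring turns against the pyrimidine ring. In the flat form of compound R C19 lines up with C20, and N22 with C23. The angle between the two ring planes of compound R reads 4° at the top of the barrier, against about 70° in the starting form and about 80° in the final form. Where C19 of compound R passes C20, the nearest approach is H18···H20 at 1.81 Å. The energy profile here holds a 14.3 kcal/mol barrier for compound R. The end minus the start of compound R comes to 0.6 kcal/mol, and the two count as level.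

The barriers rise in the order compound P, compound R, compound Q.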